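The bonds to be made in `C[C:4]1=[CH:6][CH:5]=[CH:7]C1.N#C[C:3]#[C:1]C#N>>C[C@@:4]12C[C@@H:7]([CH:5]=[CH:6]1)[C:1](C#N)=[C:3]2C#N` are C4-C3 and C7-C1, each a new carbon-carbon single bond; the bonds that change order are C6-C5, C4-C6, C5-C7 and C3-C1. As drawn, from left to right, this step is a Diels-Alder reaction with an alkyne as the dienophile. The diene `C[C:4]1=[CH:6][CH:5]=[CH:7]C1` is a cyclopentadiene, a ring of five carbons with one methyl group. Its two double bonds are C4-C6 and C5-C7, joined by the single bond C6-C5, and the fifth ring atom is a methylene carbon that links C4 and C7. C4, one end of the diene, carries the methyl group; C7, the other end, carries a hydrogen, as do C6 and C5. The alkyne `N#C[C:3]#[C:1]C#N` has a triple bond between C3 and C1, and each of these two carbons carries one cyano group. The labels pair C3 with C4, the end with the methyl group, and C1 with C7, the end with the hydrogen. The two alkyne carbons are equivalent as drawn, so the other pairing gives the same constitution. No bond is lost outright: C6-C5 rises to a double bond, C4-C6 drops to a single bond, C5-C7 drops to a single bond, and the C3-C1 triple bond becomes a double bond. At the saddle point the reacting atoms form a ring of six atoms: C4, C3, C1, C7, C5 and C6. The product `C[C@:4]12[CH:6]=[CH:5][C@H:7](C1)[C:1](C#N)=[C:3]2C#N` is bicyclic: C4 and C7 are now bridgeheads, spanned by the methylene carbon, by the new double bond C6-C5 and by the double bond C3-C1, whose carbons each still bear a cyano group. Gas phase, electronic energies, barriers from the separated molecules; the geometries come from B3LYP-D3(BJ)/def2-SVP. This step's barrier is 8.6 kcal/mol at M06-2X/def2-TZVP and 8.3 kcal/mol at ωB97M-V/def2-TZVP: it moves by -0.3 kcal/mol. In its class, 78 steps computed alike, the same change comes to +0.1 kcal/mol in the median and to between -0.5 kcal/mol and +0.7 kcal/mol in eight of ten: this step lies inside that span. A small median move, +0.1 kcal/mol: what counts on a next step of this class computed alike is the allowance, 0.6 kcal/mol around the barrier at M06-2X/def2-TZVP with the median added: it held in eight of ten or more of these steps. On this step itself 8.6 kcal/mol with the median added gives 8.7 kcal/mol, 0.4 kcal/mol from the 8.3 kcal/mol at ωB97M-V/def2-TZVP: within that allowance; taken as it is, the barrier at M06-2X/def2-TZVP misses that at ωB97M-V/def2-TZVP by 0.3 kcal/mol; this step is one of the 78 steps counted.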